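Start with the groups on the reacting atoms. In `CC[c:4]1o[cH:1][cH:8][cH:3]1` the ring carbon C4 carries an ethyl group, while C1, on the other side of the ring oxygen, carries only hydrogen. In `CC(=O)/[CH:6]=[CH:9]/Cl` the alkene carbon C6 bears the acetyl group and C9 bears the chlorine.

What has to happen to reach `CC[C@@:4]12O[C@@H:1]([CH:8]=[CH:3]1)[C@H:6](C(C)=O)[C@H:9]2Cl`? C4-C9 forms and C1-C6 forms. C3-C8 rises to a double bond, and C9-C6 drops to a single bond. The reacting atoms form a ring of six atoms at the transition state, which is exo, with the enone s-cis.

How high would one place the saddle point from the structures alone? The forecaster reasoned that the acetyl group would make the alkene reactive and that the ethyl group would feed the diene. It thought that joining C1 to the acetyl-bearing carbon was not the best pairing of the two partners, so the barrier should sit somewhat above that of the best one. The forecaster argued that the furan would give up its cyclic stabilisation on the way, which should keep the barrier up. The same cost was expected to limit the energy released, since the forecaster pictured two pi bonds traded for two sigma bonds in a bridged bicyclic ether.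

An energy needs its convention before it means anything: energies are given in electronic energy at ωB97M-V/def2-TZVP//B3LYP-D3(BJ)/def2-SVP in the gas phase, unless something else is named, and a barrier is counted from the separated molecules.

With that zero, the saddle point stands at a barrier in electronic energy above the separated molecules at ωB97M-V/def2-TZVP//B3LYP-D3(BJ)/def2-SVP in the gas phase that comes to 18.2 kcal/mol. The blind forecast of 23.0 kcal/mol for the barrier in electronic energy above the separated molecules at ωB97M-V/def2-TZVP//B3LYP-D3(BJ)/def2-SVP in the gas phase lies 4.8 kcal/mol over the calculated value.

Where does the product lie? The calculation finds a reaction energy in electronic energy between the separate, relaxed molecules of the two sides at ωB97M-V/def2-TZVP//B3LYP-D3(BJ)/def2-SVP in the gas phase that comes to -15.0 kcal/mol. On this quantity, the blind forecast of -13.0 kcal/mol for the reaction energy in electronic energy between the separate, relaxed molecules of the two sides at ωB97M-V/def2-TZVP//B3LYP-D3(BJ)/def2-SVP in the gas phase lies 2.0 kcal/mol over the calculated value and counts as a hit.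

From where else can the same saddle point be counted? The two partners form a complex, and starting there one obtains a barrier in electronic energy above the complex of the two partners at ωB97M-V/def2-TZVP//B3LYP-D3(BJ)/def2-SVP in the gas phase that comes to 23.4 kcal/mol. At the level of the geometries themselves, counted from the complex of the two partners the barrier in electronic energy at B3LYP-D3(BJ)/def2-SVP in the gas phase is 7.5 kcal/mol higher than counted from the separated molecules. Keep basis-set superposition in mind: with a double-zeta basis, partners that sit close use each other's basis functions, so the complex and the saddle point both come out a few kcal/mol too low relative to the separated molecules.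

What do other levels make of the same geometries? Side by side, on the geometries optimised at B3LYP-D3(BJ)/def2-SVP, the saddle point's and those of the minima on both sides, the barrier in electronic energy above the separated molecules in the gas phase comes to 14.7 kcal/mol at B3LYP-D3(BJ)/def2-SVP, 19.0 kcal/mol at M06-2X/def2-TZVP, 18.3 kcal/mol at ωB97X-D/6-311+G(d,p) and 18.2 kcal/mol at ωB97M-V/def2-TZVP. As a shift, set against B3LYP-D3(BJ)/def2-SVP, M06-2X/def2-TZVP//B3LYP-D3(BJ)/def2-SVP raises the barrier, counted from the separated molecules, by 4.3 kcal/mol, both in electronic energy in the gas phase. Likewise, set against B3LYP-D3(BJ)/def2-SVP, ωB97X-D/6-311+G(d,p)//B3LYP-D3(BJ)/def2-SVP raises the barrier, counted from the separated molecules, by 3.6 kcal/mol, both in electronic energy in the gas phase.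

What does a surrounding medium do? For the polar medium in one model, going from the gas phase to a conductor-like polarizable continuum model of acetonitrile at B3LYP-D3(BJ)/def2-SVP, in electronic energy, lowers the barrier, counted from the separated molecules, by 1.1 kcal/mol. In the other model of it, going from the gas phase to the SMD (solvation model based on density) continuum model of acetonitrile at B3LYP-D3(BJ)/def2-SVP, in electronic energy, moves the barrier, counted from the separated molecules, by 0.6 kcal/mol, which counts as about the same. For toluene, going from the gas phase to a conductor-like polarizable continuum model of toluene at B3LYP-D3(BJ)/def2-SVP, in electronic energy, moves the barrier, counted from the separated molecules, by 0.6 kcal/mol, which counts as about the same, and going from the gas phase to the SMD (solvation model based on density) continuum model of toluene at B3LYP-D3(BJ)/def2-SVP, in electronic energy, moves the barrier, counted from the separated molecules, by 0.3 kcal/mol, which counts as about the same.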